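A: Take the 4-pyridyl member as drawn: `FC(F)(F)[C:5]1=[C:8](C(F)(F)F)[C@:7]2(c3ccncc3)O[C@H:6]1[CH:4]=[CH:3]2>>FC(F)(F)[c:5]1[c:8](C(F)(F)F)[c:7](-c2ccncc2)o[cH:6]1.[CH:3]#[CH:4]`. The difluoromethyl member has the same frame: `FC(F)[C@@:7]12O[C@@H:6]([CH:4]=[CH:3]1)[C:5](C(F)(F)F)=[C:8]2C(F)(F)F>>FC(F)[c:7]1o[cH:6][c:5](C(F)(F)F)[c:8]1C(F)(F)F.[CH:3]#[CH:4]`.

B: Which groups sit on the reacting atoms?

A: C7 carries the varied group, 4-pyridyl in one member and difluoromethyl in the other. C6 carries a hydrogen, and the oxygen bridges C6 and C7. C5 and C8 each carry a trifluoromethyl group. C3 and C4 each carry a hydrogen and leave as acetylene.

B: Does the varied group stand on an atom that loses a bond?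

A: It does. C7-C3 breaks, and C6-C4 breaks as well. The ring with the oxygen ends as a furan, and C7 keeps its group as the ring carbon next to oxygen.

B: What would one have looked for from the structures alone?

A: The forecaster pictured C7 changing from a tetrahedral bridgehead into a trigonal ring carbon. It reasoned that a substituent able to conjugate with the emerging ring would help the transition state. The 4-pyridyl ring should extend that conjugation and spread the electron density at C7. The difluoromethyl group was thought to withdraw through sigma bonds alone and to extend nothing. The forecaster judged that the electron-poor pyridine ring would weaken the benefit and would limit the gap. It concluded that the 4-pyridyl member would have the lower barrier. Energies are given in electronic energy at ωB97M-V/def2-TZVP//B3LYP-D3(BJ)/def2-SVP in the gas phase, unless something else is named, and a barrier is counted from the reactant at its lowest located minimum. On the order of the two members, the blind forecast that the 4-pyridyl member would have the lower barrier holds: the barrier in electronic energy above the reactant at its lowest located minimum at ωB97M-V/def2-TZVP//B3LYP-D3(BJ)/def2-SVP in the gas phase for the difluoromethyl member, 42.2 kcal/mol, is higher than that for the 4-pyridyl member, 39.7 kcal/mol. The blind forecast of 1.5 kcal/mol for the gap by which the 4-pyridyl member would lie below the other, both barriers taken in electronic energy above the reactant at its lowest located minimum at ωB97M-V/def2-TZVP//B3LYP-D3(BJ)/def2-SVP in the gas phase, came out 1.0 kcal/mol too small, which counts as a hit.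

B: Read from one member to the other, what separates the two barriers?

A: In the calculation, the barrier in electronic energy above the reactant at its lowest located minimum at ωB97M-V/def2-TZVP//B3LYP-D3(BJ)/def2-SVP in the gas phase of the 4-pyridyl member lies 2.5 kcal/mol below that of the difluoromethyl member.

B: Now the transition states. Where does each one stand on the path?

A: The bond orders are of Wiberg's kind, in the IAO basis and the charges are IAO charges, at B3LYP-D3(BJ)/def2-SVP. Along the path, the transition state is central in both members.

B: The varied group stands on C7, and C7-C3 is the bond that starts from that carbon. How does it compare with C6-C4 inside one member?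

A: For the difluoromethyl member, C6-C4 and C7-C3 are about equally far along at the transition state of the difluoromethyl member.

B: And from member to member?

A: The two members are about the same in the mean share of their change in bond order that the two breaking bonds have made, the charge on C6, the charge on C4, the charge on C3 and the synchronicity, all at the transition state.

B: What about the charge on the carbon that bears the varied group?

A: Here the optimised structures show that the charge on C7 at the transition state of the 4-pyridyl member, 0.20 e, is more positive than that at the transition state of the difluoromethyl member, 0.17 e.

B: Where does the step end for each member?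

A: The calculation finds that the reaction energy in electronic energy between the separate, relaxed molecules of the two sides at ωB97M-V/def2-TZVP//B3LYP-D3(BJ)/def2-SVP in the gas phase for the 4-pyridyl member, 14.9 kcal/mol, is lower than that for the difluoromethyl member, 18.9 kcal/mol.

B: One more look at the two barriers?

A: Alongside the first pair, the barrier in electronic energy above the reactant at its lowest located minimum at B3LYP-D3(BJ)/def2-SVP in the gas phase for the 4-pyridyl member, 34.0 kcal/mol, is lower than that for the difluoromethyl member, 37.0 kcal/mol.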